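`C[O:8]/[C:2](C)=N\[C:5](N)=[CH:9]\C`

C2-C5 and C9-O8 have to be made and C2-O8 has to be broken in the step `C[O:8]/[C:2](C)=N\[C:5](N)=[CH:9]\C>>C[O:8][CH:9](C)[C:5]1(N)N=[C:2]1C`: what does this step do to its structures, and how does its barrier stand between two kinds of calculation and among its like?

What changes in this step is this: a carbon-carbon bond forms, a carbon-oxygen bond forms, a carbon-oxygen bond breaks and a carbon-carbon double bond becomes a single bond; the class of this step holds steps that start from one molecule, taken from a public data set and computed anew, that share one pattern of such changes with it. Membership goes by the changing bonds and by which of them share an atom, not by what else the molecule bears; the largest member has 10 non-hydrogen atoms.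

The reactant is a single open-chain molecule whose backbone runs from C2 through a nitrogen to C5 and on to C9, with one double bond between C2 and the nitrogen and another between C5 and C9. C2 carries a methyl group and the methoxy group, bound through O8. C5 carries an amino group. C9 stands at the end of the backbone and bears one hydrogen and a methyl group. The new bond C2-C5 spans the nitrogen that links these two carbons, O8 changes its carbon from C2 to C9, and C5-C9 drops to a single bond. At the saddle point the reacting atoms form a ring of four atoms. The product holds a three-membered ring of C2, C5 and the nitrogen. Outside that ring C2 bears its methyl group, and C5 bears the amino group and C9 as a side chain. C9 now bears the methoxy group through O8, along with its hydrogen and its methyl group.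

The geometries come from B3LYP-D3(BJ)/def2-SVP; the barriers, electronic energies in the gas phase, count from the minimum at the reactant end of the path. At B3LYP/def2-SVP this step's barrier is 89.1 kcal/mol, at B3LYP-D3(BJ)/def2-SVP 87.6 kcal/mol: a move by -1.5 kcal/mol. For that change the class's median is -0.6 kcal/mol over 125 steps computed alike; eight of ten lie between -1.5 kcal/mol and +0.1 kcal/mol; this step lies at the lower edge of that span. Here the allowance outweighs the class's median move, -0.6 kcal/mol; take the barrier at B3LYP/def2-SVP of a next step computed alike and add the median of its class; the barrier at B3LYP-D3(BJ)/def2-SVP should lie within 0.9 kcal/mol of that: it held in eight of ten or more of these steps. If nothing is added, this step's barrier at B3LYP/def2-SVP is 1.5 kcal/mol off the one at B3LYP-D3(BJ)/def2-SVP; the class's median added gives a sum of 88.5 kcal/mol, 0.9 kcal/mol away: within the allowance. This step is one of the 125 steps counted.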